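The forecaster saw the two drawn structures, the list of bonds that change, and the method that would be applied. It saw no computed energy, no length and no charge. The reactant is `C=[CH:8][N@@H+:2]([O-:9])CN`: N2 carries a formal positive charge and is bonded to the vinyl carbon C8, to an aminomethyl group, to one hydrogen and to O9, which carries the formal negative charge. The product is `C=[CH:8][O:9][NH:2]CN`, a neutral molecule in which C8 is attached to O9.

What must happen can be read off the drawings. The bond C8-O9 forms, and the bond N2-C8 breaks. The bond between N2 and O9 is present on both sides, so the three reacting atoms close a ring of three atoms at the transition state.

How high would the barrier be? The forecaster reasoned that the oxide oxygen is a strong nucleophile sitting next to the migration origin, so that no separate approach would be needed. It thought that the vinyl carbon could spread the developing bonding over both heteroatoms through its pi system. Against this, the forecaster argued that the tight three-membered arrangement would be costly. It also expected that the old bond to nitrogen would have to give way largely while the new bond to oxygen was still weak. A considerable climb was therefore expected.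

Where on the path would the saddle point lie? The forecaster judged that a charge-separated molecule turning into a neutral one should release much energy. From that release it inferred that the transition state should be early. The breaking bond was expected to be stretched but still substantially bonded, and the forming bond was expected to be the longer of the two.

Now to the calculation, beginning with geometry. In the reactant minimum the optimised structure has N2-C8 at 1.47 Å at the reactant end of the path. At the saddle point the same contact appears as N2-C8 at 1.56 Å at the transition state. The forecast of 1.80 Å for N2-C8 was 0.24 Å too long.

The other side of the three-membered ring is the new contact to oxygen. The saddle point shows C8-O9 at 1.61 Å, and the finished bond is found with C8-O9 at 1.36 Å at the product end of the path. On this distance, the blind forecast of 1.95 Å for C8-O9 at the transition state was 0.34 Å too long.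

The energies need a convention: barriers are counted from the minimum at the reactant end of the path; unless something else is named they are given in electronic energy, in the gas phase, at M06-2X/def2-TZVP//B3LYP-D3(BJ)/def2-SVP. The migration of C8 costs a barrier of 30.9 kcal/mol in electronic energy above the minimum at the reactant end of the path at M06-2X/def2-TZVP//B3LYP-D3(BJ)/def2-SVP in the gas phase. The blind forecast of 33.0 kcal/mol for the barrier in electronic energy above the minimum at the reactant end of the path at M06-2X/def2-TZVP//B3LYP-D3(BJ)/def2-SVP in the gas phase was 2.1 kcal/mol too high. Across the whole step the computed balance is a -22.8 kcal/mol reaction energy in electronic energy between the minima at the two ends of the path at M06-2X/def2-TZVP//B3LYP-D3(BJ)/def2-SVP in the gas phase.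

How far have the bonds come at the top? A word on definitions: by bond order is meant the Wiberg bond order in the IAO basis, by charge the IAO charge, at B3LYP-D3(BJ)/def2-SVP. The saddle point carries a C8-O9 bond order of 0.59 at the transition state and an N2-C8 bond order of 0.68. Expressed as progress, C8-O9 stands at 52% of its change in bond order, while N2-C8 stands at 28% of its change in bond order. The forecast that the old bond would largely give way while the new bond was still weak does not hold: by this measure the forming bond is ahead. On average the two forming and breaking bonds stand at 40% of their change in bond order.

The charges move along with the bonds. On oxygen the calculation finds a charge of -0.68 e on O9 at the reactant end of the path and a charge of -0.43 e on O9 at the transition state. Nitrogen has a charge of 0.15 e on N2 at the reactant end of the path and a charge of -0.02 e on N2 at the transition state.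

That leaves the place of the saddle point on the path, where the blind forecast that the transition state would be early does not hold: this is a central transition state.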